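Look at this reaction with me: `[CH3:1][CH2:6][OH:7].CC(C)[C:9]#[CH:5]>>[CH2:1]=[CH2:6].CC(C)[C:9](=[CH2:5])[OH:7]`. The forecaster thought of a concerted group transfer through a cyclic arrangement of six centres. Partner A is `[CH3:1][CH2:6][OH:7]`, which bears C1, H1, C6 and O7, and partner B is `[CH:5]#[C:9]C(C)C`, which bears C5 and C9.

What can you read off the drawing? The bonds C1-H1 and C6-O7 break, while C5-H1 and C9-O7 form. C6-C1 rises to a double bond, and the triple bond C9-C5 becomes a double bond. The drawing ends with `C=C` and `C=C(O)C(C)C`. At the transition state the reacting atoms form a ring of six atoms.

How hard should that be? The forecaster reasoned that the hydroxyl oxygen would be a modest nucleophile toward an unactivated alkyne. It reasoned that the hydrogen on C1 would be an unactivated one too, and that neither partial process would come easily. The forecaster argued that a strong carbon-oxygen sigma bond and a carbon-hydrogen bond would have to break within one transition state with only a weak alkyne pi system to draw on. The barrier should then pay for all of that at once.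

And the geometry at the top? The forecaster judged that the bonds traded on the two sides would be of similar total strength. That should make the transition state central. The forecaster pictured the hydrogen transfer as somewhat advanced at that point. It expected C6-O7 to be well stretched but still short of cleavage. Both partial bonds should then be intermediate.

How high is the climb? Unless something else is named, an energy here is an electronic energy at ωB97M-V/def2-TZVP on geometries from B3LYP-D3(BJ)/def2-SVP in the gas phase, and a barrier is counted from the separated molecules. You meet first a barrier in electronic energy above the separated molecules at B3LYP-D3(BJ)/def2-SVP in the gas phase that comes to 60.8 kcal/mol. The calculation then gives a barrier in electronic energy above the separated molecules at ωB97M-V/def2-TZVP//B3LYP-D3(BJ)/def2-SVP in the gas phase that comes to 68.1 kcal/mol. The blind forecast of 58.0 kcal/mol for the barrier in electronic energy above the separated molecules at ωB97M-V/def2-TZVP//B3LYP-D3(BJ)/def2-SVP in the gas phase came out 10.1 kcal/mol too low.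

What does the climb pay for? Split the energy by partner: the electronic distortion energy of partner A at B3LYP-D3(BJ)/def2-SVP in the gas phase, 37.0 kcal/mol, is smaller than that of partner B, 54.8 kcal/mol. Against that stands an electronic interaction energy of -31.1 kcal/mol between the two distorted partners at the transition state at B3LYP-D3(BJ)/def2-SVP in the gas phase.

Now the hydrogen heading for C5. The computed geometries give a C5-H1 distance of 1.09 Å at the product end of the path and a C5-H1 distance of 1.69 Å at the transition state. The forecast of 1.40 Å for C5-H1 came out 0.29 Å too short.

Turn to C6-O7, the bond that breaks. The path takes it from a C6-O7 distance of 1.41 Å at the reactant end of the path to a C6-O7 distance of 1.80 Å at the transition state. The forecast of 1.95 Å for C6-O7 came out 0.15 Å too long, which counts as a hit.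

The remaining two bonds complete the ring. For C9-O7 you have a C9-O7 distance of 1.36 Å at the product end of the path and a C9-O7 distance of 1.48 Å at the transition state. For C1-H1 you have a C1-H1 distance of 1.10 Å at the reactant end of the path and a C1-H1 distance of 1.22 Å at the transition state.

Which motion carries the atoms across the top? The optimised structure has a single imaginary frequency of 802i cm-1, and C5-H1 makes up 53% of the stretching of the four forming and breaking bonds in the imaginary mode. Next, C1-H1 makes up 30% of the stretching of the four forming and breaking bonds in the imaginary mode.

For what comes next, the charges are IAO charges and the bond orders are of Wiberg's kind, in the IAO basis, at B3LYP-D3(BJ)/def2-SVP. Does charge move between the partners? Partner A has given up 0.31 e of charge at the transition state, and partner B has taken up 0.31 e of charge at the transition state. Atom by atom, O7 carries -0.55 e on O7 at the reactant end of the path and -0.35 e on O7 at the transition state. C5 carries -0.26 e on C5 at the reactant end of the path and -0.53 e on C5 at the transition state.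

Take the two forming bonds: the bond order of C5-H1 at the transition state, 0.26, is smaller than that of C9-O7, 0.83. Take the two breaking bonds: the bond order of C6-O7 at the transition state, 0.55, is smaller than that of C1-H1, 0.64. The carbon skeleton has a C6-C1 bond order of 1.22 at the transition state and a C9-C5 bond order of 1.91.

How far has each bond come? C9-O7 stands at 78% of its change in bond order, and C6-O7 stands at 44% of its change in bond order. C1-H1 stands at 34% of its change in bond order, and C5-H1 stands at 27% of its change in bond order. Along the path C1-H1 and C5-H1 change together. Along the path C9-O7 changes before C6-O7.

One figure covers the whole ring: the four forming and breaking bonds have made 46% of their change in bond order on average at the transition state. The blind forecast that the transition state would be central holds: the transition state is central.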